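The groups on and next to the reacting atoms can be read off the reaction as drawn, `CCC(=O)[C:9]1=[C:4](Cl)[CH2:1][N:3]=[N:5][CH2:7]1>>CCC(=O)[C:9]([C:4](Cl)=[CH2:1])=[CH2:7].[N:3]#[N:5]`.

As drawn, from left to right, this step is a retro-Diels-Alder loss of dinitrogen from a 3,6-dihydropyridazine to a diene.

What does the reactant carry? It is a ring of six atoms, running C9, C4, C1, N3, N5, C7 and back to C9. C4 bears a chlorine atom and no hydrogen. C9 bears a propanoyl group, bonded through its carbonyl carbon, and no hydrogen; the chain beyond that carbonyl carbon is an ethyl group. The chlorine and the carbonyl carbon therefore stand on neighbouring ring atoms, which are joined by the ring's carbon-carbon double bond. C1 and C7 are methylene carbons, and each is bonded to one nitrogen. N3 and N5 are doubly bonded to each other and carry no substituent.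

Which bonds change? Two bonds break: C1-N3 and C7-N5. N3-N5 rises to a triple bond, and this pair of atoms leaves as dinitrogen.

What becomes of the carbon skeleton? It opens into a chain: C1-C4 rises to a double bond, C9-C7 rises to a double bond, and C4-C9 drops to a single bond.

The zero of every barrier is the reactant at its lowest located minimum; every barrier here is an electronic energy at B3LYP-D3(BJ)/def2-SVP; no structure was relaxed in a solvent model: each such model acts on the gas-phase geometries as they are.

This step's barrier is 12.2 kcal/mol in the gas phase and 13.9 kcal/mol in a conductor-like polarizable continuum model of acetonitrile, and the shift is +1.7 kcal/mol.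

Among the steps counted for the class, 345 in all, the median shift of the barrier is +1.9 kcal/mol; eight of ten lie between +0.8 kcal/mol and +2.3 kcal/mol; this step belongs to those counted and lies within that span.

When a further step of the class is taken up, its barrier in the gas phase plus 1.9 kcal/mol stands for the one in the conductor-like model of acetonitrile, the margin being 1.1 kcal/mol, the span's greatest distance from the median; the margin tells how well the one medium's barrier can stand in for the other's, nothing on the continuum model's accuracy; with 1.1 kcal/mol of margin on 1.9 kcal/mol, eight cases of ten share the sign of the shift, while its size runs from +0.8 kcal/mol to +2.3 kcal/mol.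

This step's barrier by the rule is 12.2 kcal/mol plus 1.9 kcal/mol, which is 14.1 kcal/mol; computed in the conductor-like model of acetonitrile, the barrier is 13.9 kcal/mol, a distance of 0.2 kcal/mol, inside the margin; had nothing been added, 1.7 kcal/mol would lie between the two.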